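The bonds that change in `Fc1ccc(C(c2ccc(F)cc2)[S@H+:7][SiH2-:8])cc1>>Fc1ccc(C(c2ccc(F)cc2)[S:7][SiH3:8])cc1` are Si8-H7, which forms, and S7-H7, which breaks. As drawn, from left to right, this step is a shift of a hydrogen from sulfur to silicon in the Lewis adduct of a silylene with a single thiol molecule, the second half of the insertion into the S-H bond, computed in the gas phase.

Start with what the drawing tells you. What is bonded to S7 in the reactant? Three partners: H7, Si8 and the carbon that carries the two fluorinated benzene rings. S7 bears a formal positive charge, and Si8, with its two hydrogens, bears a formal negative charge. And the product? S7 has two partners left, that carbon and Si8. Si8 now carries three hydrogens, the former H7 among them, and neither atom bears a formal charge. So the change, as drawn, is one hydrogen passing between two neighbouring atoms.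

The saddle point between these structures and the minima on both sides were optimised at B3LYP-D3(BJ)/def2-SVP, and every other level here is a single point on those geometries. Two questions are open for you. How high is the barrier at each level? And how far does the number differ from one level to another?

Here the level is B3LYP-D3(BJ)/def2-SVP in the gas phase, energies are told in electronic energy and a barrier is measured from the reactant at its lowest located minimum, save where something else is named. What does the passage of H7 cost? The calculation gives a barrier of 14.6 kcal/mol at B3LYP-D3(BJ)/def2-SVP in the gas phase, in electronic energy, above the reactant at its lowest located minimum. Now turn to M06-2X/6-31G(d). For this saddle point you get a barrier of 18.6 kcal/mol at M06-2X/6-31G(d)//B3LYP-D3(BJ)/def2-SVP in the gas phase, in electronic energy, above the reactant at its lowest located minimum. The next level to ask is M06-2X/6-311+G(d,p). Here the step carries a barrier of 16.6 kcal/mol at M06-2X/6-311+G(d,p)//B3LYP-D3(BJ)/def2-SVP in the gas phase, in electronic energy, above the reactant at its lowest located minimum.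

Now look at the two ends of the path. What separates reactant and product? The step comes with a -45.1 kcal/mol reaction energy at B3LYP-D3(BJ)/def2-SVP in the gas phase, in electronic energy, between the reactant and the product, each at its lowest located minimum. In the same order of levels, next comes a -47.9 kcal/mol reaction energy at M06-2X/6-31G(d)//B3LYP-D3(BJ)/def2-SVP in the gas phase, in electronic energy, between the reactant and the product, each at its lowest located minimum. The remaining entry is a -46.7 kcal/mol reaction energy at M06-2X/6-311+G(d,p)//B3LYP-D3(BJ)/def2-SVP in the gas phase, in electronic energy, between the reactant and the product, each at its lowest located minimum.

Finally, set the barriers side by side, taking the level of the geometries as your reference. How large is each shift? Going from B3LYP-D3(BJ)/def2-SVP to M06-2X/6-31G(d)//B3LYP-D3(BJ)/def2-SVP, in electronic energy in the gas phase, raises the barrier, counted from the reactant at its lowest located minimum, by 4.0 kcal/mol. For the remaining level, going from B3LYP-D3(BJ)/def2-SVP to M06-2X/6-311+G(d,p)//B3LYP-D3(BJ)/def2-SVP, in electronic energy in the gas phase, raises the barrier, counted from the reactant at its lowest located minimum, by 2.0 kcal/mol.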